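Which bonds must be made and broken in `[N-:3]=[N+:8]=[O:1].CC(C)/[CH:4]=[CH:9]/C>>CC(C)[C@H:4]1[O:1][N:8]=[N:3][C@@H:9]1C`, and what barrier does the step carry? As drawn, from left to right, this step is a 1,3-dipolar cycloaddition of nitrous oxide to an alkene. O1-C4 and N3-C9 have to be made, and no bond breaks outright: O1-N8 drops to a single bond, and C4-C9 drops to a single bond. Nitrous oxide is the open chain N3-N8-O1, with the formal negative charge on the terminal N3 and the formal positive charge on the central N8. In the trans alkene, a double bond joins C4 and C9; C4 bears an isopropyl group and a hydrogen, C9 a methyl group and a hydrogen. The product is a neutral ring of five atoms, in which C4 now bears O1 and C9 now bears N3, each carbon a stereocentre. Counted from the separated molecules: electronic energies, gas phase, geometries from B3LYP-D3(BJ)/def2-SVP throughout. From B3LYP/def2-SVP to B3LYP-D3(BJ)/def2-SVP this step's barrier goes from 28.4 kcal/mol to 22.6 kcal/mol: by -5.8 kcal/mol. The class's own record, 284 steps computed alike: a median move of -5.6 kcal/mol, eight of ten from -6.5 kcal/mol to -4.7 kcal/mol: this step lies inside that span. For a next step computed alike expect the barrier at B3LYP-D3(BJ)/def2-SVP within 0.9 kcal/mol of its barrier at B3LYP/def2-SVP plus the class's median: it held in eight of ten or more of these steps. If nothing is added, this step's barrier at B3LYP/def2-SVP is 5.8 kcal/mol off the one at B3LYP-D3(BJ)/def2-SVP; counting the median in, the sum is 22.8 kcal/mol, the distance 0.2 kcal/mol: within the allowance. This step is one of the 284 steps counted.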